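The one bond to be made in `C[C:7](=[CH2:1])[C:3](C1CCCC1)=[N+:2]=[N-:4]>>C[C:7]1=[C:3](C2CCCC2)[N:2]=[N:4][CH2:1]1` is C1-N4, which joins the methylene end C1 to the terminal nitrogen N4. As drawn, no bond is broken. The electrons of the chain shift instead: C7-C3 rises to a double bond, C1-C7 drops to a single bond, and C3-N2 drops to a single bond. The methyl group stays on C7, and the cyclopentyl group stays on C3. The product holds a new five-membered ring with two adjacent nitrogens. As drawn, from left to right, this step is a 1,5-electrocyclisation of a vinyldiazo compound to a 3H-pyrazole.

How high is the saddle point on the way from the open chain to the ring? Does that height stay one number when the kind of energy changes, and from which point is it counted? Here the level is ωB97M-V/def2-TZVP//B3LYP-D3(BJ)/def2-SVP in the gas phase, energies are told in electronic energy and a barrier is measured from the reactant at its lowest located minimum, save where something else is named. On this footing the calculation gives a 25.7 kcal/mol barrier in electronic energy above the reactant at its lowest located minimum at ωB97M-V/def2-TZVP//B3LYP-D3(BJ)/def2-SVP in the gas phase.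

The bare electronic energy is only the start of the series. With the zero-point term included, the step has a 24.5 kcal/mol barrier in electronic energy with zero-point energy above the reactant at its lowest located minimum at ωB97M-V/def2-TZVP//B3LYP-D3(BJ)/def2-SVP in the gas phase. Enthalpy is the next kind, and there the step shows a 24.2 kcal/mol barrier in enthalpy above the reactant at its lowest located minimum at ωB97M-V/def2-TZVP//B3LYP-D3(BJ)/def2-SVP in the gas phase. Free energy with harmonic vibrations comes next, as a 24.2 kcal/mol barrier in free energy (harmonic, 1 atm) above the reactant at its lowest located minimum at ωB97M-V/def2-TZVP//B3LYP-D3(BJ)/def2-SVP in the gas phase. The treatment of low modes after Grimme places the entropy of each vibration between that of a harmonic oscillator and that of a free rotor, closer to the rotor the softer the vibration, and it keeps zero-point energy and enthalpy harmonic. With that treatment the step has a 24.5 kcal/mol barrier in free energy (low modes after Grimme, 1 atm) above the reactant at its lowest located minimum at ωB97M-V/def2-TZVP//B3LYP-D3(BJ)/def2-SVP in the gas phase. The other standard state brings a 24.2 kcal/mol barrier in free energy (harmonic, 1 M) above the reactant at its lowest located minimum at ωB97M-V/def2-TZVP//B3LYP-D3(BJ)/def2-SVP in the gas phase. The same standard state, with the low modes treated as above, brings a 24.5 kcal/mol barrier in free energy (low modes after Grimme, 1 M) above the reactant at its lowest located minimum at ωB97M-V/def2-TZVP//B3LYP-D3(BJ)/def2-SVP in the gas phase.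

Where does the count begin? The reactant here is one molecule, with no partner to separate from. The minimum at the reactant end of the path is a starting point of its own. Taken from there, the saddle point shows a 23.6 kcal/mol barrier in electronic energy above the minimum at the reactant end of the path at ωB97M-V/def2-TZVP//B3LYP-D3(BJ)/def2-SVP in the gas phase.

Where does the step lead? The step has a -18.5 kcal/mol reaction energy in electronic energy between the minima at the two ends of the path at ωB97M-V/def2-TZVP//B3LYP-D3(BJ)/def2-SVP in the gas phase. The same step has a -12.2 kcal/mol reaction energy in electronic energy between the minima at the two ends of the path at B3LYP-D3(BJ)/def2-SVP in the gas phase.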